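I start from what is drawn: `Clc1cccc(/[CH:2]=[CH:5]/[CH2:7][N:8]=[N+:1]=[N-:6])c1>>Clc1cccc([C@H:2]([N:6]=[N+:1]=[N-:8])[CH:5]=[CH2:7])c1`. C2 carries the benzene ring with its chlorine, and a double bond joins C2 to C5. C7 is a methylene end. It holds the azide group through N8. N6 is the terminal nitrogen of that azide, and N1 stands at its centre. In the product N6 sits on C2, and the double bond lies between C5 and C7. So N6-C2 forms and N8-C7 breaks. C7-C5 rises to a double bond and C5-C2 drops to a single bond. The step drawn here, read from left to right, is a [3,3]-sigmatropic shift of an allylic azide (Winstein rearrangement).

That gives me my questions. How high is the saddle point between these two ends? Is that height one number, whatever kind of energy I count? Is it one number, whatever level I use? I take them in turn.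

What follows is electronic energy at ωB97M-V/def2-TZVP on geometries from B3LYP-D3(BJ)/def2-SVP in the gas phase wherever nothing else is named, with each barrier counted from the reactant at its lowest located minimum. I fix my reference now: the step has a barrier of 28.1 kcal/mol in electronic energy above the reactant at its lowest located minimum at ωB97M-V/def2-TZVP//B3LYP-D3(BJ)/def2-SVP in the gas phase.

Now the kinds of energy, one at a time. Zero-point energy is my next term, and with it I write down a barrier of 26.7 kcal/mol in electronic energy with zero-point energy above the reactant at its lowest located minimum at ωB97M-V/def2-TZVP//B3LYP-D3(BJ)/def2-SVP in the gas phase. Going from electronic energy to electronic energy with zero-point energy at B3LYP-D3(BJ)/def2-SVP in the gas phase lowers the barrier, counted from the reactant at its lowest located minimum, by 1.4 kcal/mol.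

Next I take enthalpy, which gives a barrier of 26.4 kcal/mol in enthalpy above the reactant at its lowest located minimum at ωB97M-V/def2-TZVP//B3LYP-D3(BJ)/def2-SVP in the gas phase. Going from electronic energy to enthalpy at B3LYP-D3(BJ)/def2-SVP in the gas phase lowers the barrier, counted from the reactant at its lowest located minimum, by 1.7 kcal/mol.

Then free energy. The free energy of activation is the difference in Gibbs free energy between the saddle point and the reactant minimum, the quantity that enters a rate expression. For the harmonic treatment I note a barrier of 28.1 kcal/mol in free energy (harmonic, 1 atm) above the reactant at its lowest located minimum at ωB97M-V/def2-TZVP//B3LYP-D3(BJ)/def2-SVP in the gas phase. Going from electronic energy to free energy (harmonic, 1 atm) at B3LYP-D3(BJ)/def2-SVP in the gas phase moves the barrier, counted from the reactant at its lowest located minimum, by 0.0 kcal/mol, which counts as about the same.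

I change the standard state and note a barrier of 28.1 kcal/mol in free energy (harmonic, 1 M) above the reactant at its lowest located minimum at ωB97M-V/def2-TZVP//B3LYP-D3(BJ)/def2-SVP in the gas phase. Going from electronic energy to free energy (harmonic, 1 M) at B3LYP-D3(BJ)/def2-SVP in the gas phase moves the barrier, counted from the reactant at its lowest located minimum, by 0.0 kcal/mol, which counts as about the same.

The low modes come next. Their treatment gives a barrier of 27.5 kcal/mol in free energy (low modes after Grimme, 1 atm) above the reactant at its lowest located minimum at ωB97M-V/def2-TZVP//B3LYP-D3(BJ)/def2-SVP in the gas phase. Going from electronic energy to free energy (low modes after Grimme, 1 atm) at B3LYP-D3(BJ)/def2-SVP in the gas phase moves the barrier, counted from the reactant at its lowest located minimum, by 0.6 kcal/mol, which counts as about the same.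

One more change of standard state, and I have a barrier of 27.5 kcal/mol in free energy (low modes after Grimme, 1 M) above the reactant at its lowest located minimum at ωB97M-V/def2-TZVP//B3LYP-D3(BJ)/def2-SVP in the gas phase. Going from electronic energy to free energy (low modes after Grimme, 1 M) at B3LYP-D3(BJ)/def2-SVP in the gas phase moves the barrier, counted from the reactant at its lowest located minimum, by 0.6 kcal/mol, which counts as about the same.

Now the levels. I leave the structures alone and change only the method. Keeping the structures of the saddle point and of the minima on both sides as B3LYP-D3(BJ)/def2-SVP gave them, the barrier in electronic energy above the reactant at its lowest located minimum in the gas phase is 25.5 kcal/mol at B3LYP-D3(BJ)/def2-SVP, 23.1 kcal/mol at B3LYP-D3(BJ)/def2-TZVP, 28.9 kcal/mol at M06-2X/6-31G(d), 29.2 kcal/mol at M06-2X/def2-TZVP and 28.1 kcal/mol at ωB97M-V/def2-TZVP.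

I go through them against the level that made the geometries. I stay with the same functional first. Set against B3LYP-D3(BJ)/def2-SVP, B3LYP-D3(BJ)/def2-TZVP//B3LYP-D3(BJ)/def2-SVP lowers the barrier, counted from the reactant at its lowest located minimum, by 2.4 kcal/mol, both in electronic energy in the gas phase.

Then I switch functional. Set against B3LYP-D3(BJ)/def2-SVP, M06-2X/6-31G(d)//B3LYP-D3(BJ)/def2-SVP raises the barrier, counted from the reactant at its lowest located minimum, by 3.4 kcal/mol, both in electronic energy in the gas phase. I keep that functional and change the basis set. Set against B3LYP-D3(BJ)/def2-SVP, M06-2X/def2-TZVP//B3LYP-D3(BJ)/def2-SVP raises the barrier, counted from the reactant at its lowest located minimum, by 3.7 kcal/mol, both in electronic energy in the gas phase.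

Where does the step lead? The path shows a reaction energy in electronic energy between the minima at the two ends of the path at B3LYP-D3(BJ)/def2-SVP in the gas phase that comes to 4.3 kcal/mol. The step has a reaction energy in electronic energy between the minima at the two ends of the path at ωB97M-V/def2-TZVP//B3LYP-D3(BJ)/def2-SVP in the gas phase that comes to 2.5 kcal/mol.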